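Let us start with what sits on the reacting atoms. In `[H]/[N:4]=[NH+:8]\[C-:6](C)O` the carbon C6 carries a formal negative charge, a methyl group and a hydroxyl group, and it is bonded to N8. N8 bears the formal positive charge and one hydrogen, and it is drawn with a double bond to the terminal nitrogen N4, which also holds one hydrogen. The partner is propane, `C[CH2:2]C`. Its middle carbon C2 carries two methyl groups and the hydrogen H2 that we follow.

Now we read the product, `C[C:6](O)([NH:8][NH2:4])[CH:2](C)C`. C6-C2 forms, N4-H2 forms, and C2-H2 breaks. The two ends of the three-atom unit, C6 and N4, each take one end of the carbon-hydrogen bond of propane. The formal charges are gone, and what remains is a hydrazine group on a carbon that holds hydroxyl, methyl and isopropyl groups.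

All stationary points of this step were optimised at B3LYP-D3(BJ)/def2-SVP, and every other level is a single point on those structures. How high is the saddle point, and how does the answer depend on the level we name? Before any energy goes on the board we fix our convention: barriers are counted from the separated molecules; unless something else is named they are given in electronic energy, in the gas phase, at B3LYP-D3(BJ)/def2-SVP.

We take the shifts before the barriers. For the one level, going from B3LYP-D3(BJ)/def2-SVP to M06-2X/def2-TZVP//B3LYP-D3(BJ)/def2-SVP, in electronic energy in the gas phase, raises the barrier, counted from the separated molecules, by 5.3 kcal/mol. For the other level, going from B3LYP-D3(BJ)/def2-SVP to ωB97M-V/def2-TZVP//B3LYP-D3(BJ)/def2-SVP, in electronic energy in the gas phase, raises the barrier, counted from the separated molecules, by 4.3 kcal/mol.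

Then the barriers themselves, in the same order of levels: with the saddle point and the minima on both sides kept as optimised at B3LYP-D3(BJ)/def2-SVP, the barrier in electronic energy above the separated molecules in the gas phase comes to 30.6 kcal/mol at B3LYP-D3(BJ)/def2-SVP, 35.9 kcal/mol at M06-2X/def2-TZVP and 34.9 kcal/mol at ωB97M-V/def2-TZVP.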